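In `N#CC[C:4]#[N+:6][S-:5].COC[C:3](c1ncco1)=[O:8]>>COC[C@:3]1(c2ncco2)[C:4](CC#N)=[N:6][S:5][O:8]1`, a cyanomethyl group stands on C4, while a methoxymethyl group and an oxazole ring stand on C3. The step drawn here, read from left to right, is a 1,3-dipolar cycloaddition of a nitrile sulfide to a carbonyl group. This way round is one of two ways in which these two partners could add; calculation alone does not settle which way such partners take in an experiment. The molecule `N#CC[C:4]#[N+:6][S-:5]` is an open chain: C4 is triple-bonded to N6, N6 carries a formal positive charge, and S5, at the end of the chain, carries a formal negative charge. The ketone `COC[C:3](=[O:8])c1ncco1` has C3 as its carbonyl carbon and O8 as its carbonyl oxygen, and the oxazole ring is joined to C3 through the ring carbon between its nitrogen and its oxygen. The right-hand side is a single molecule, `COC[C@:3]1(c2ncco2)[C:4](CC#N)=[N:6][S:5][O:8]1`, with no formal charges. It holds a new five-membered ring beside the oxazole. The atoms of that new ring run C3, C4, N6, S5, O8 and back to C3. Two bonds are new: C4-C3 joins the two carbons, and S5-O8 joins the sulfur to the former carbonyl oxygen. C3-O8 drops to a single bond. C4-N6, drawn triple on the left, is drawn double on the right. No link between two atoms is gone. N6 has a double bond to C4 and a single bond to S5, and S5 has single bonds to N6 and O8. C3 has four single bonds, to O8, to C4, to the methoxymethyl carbon and to the oxazole carbon. Those four neighbours are all different, and the product is drawn with one configuration at C3. Reaction energies are differences between the separate, relaxed molecules of the two sides; the geometries come from B3LYP-D3(BJ)/def2-SVP and stay the same at both levels; electronic energies in the gas phase are used throughout. This step's reaction energy reads -12.5 kcal/mol at B3LYP/def2-SVP and -23.2 kcal/mol at B3LYP-D3(BJ)/def2-SVP; the shift is -10.7 kcal/mol. For this class (63 counted steps), the median shift is -7.3 kcal/mol, with eight of ten between -9.4 kcal/mol and -5.6 kcal/mol; not among those counted, this step lies under that span. With a further step of this class in hand, the estimate of the reaction energy at B3LYP-D3(BJ)/def2-SVP is the value at B3LYP/def2-SVP less 7.3 kcal/mol, give or take 2.1 kcal/mol (how far the span above reaches from its median); that margin is on the change of level alone. This step by the rule: -12.5 kcal/mol less 7.3 kcal/mol comes to -19.8 kcal/mol; the value computed at B3LYP-D3(BJ)/def2-SVP is -23.2 kcal/mol, 3.4 kcal/mol away, outside the margin. This step's reaction energy is better taken from ωB97M-V/def2-TZVP, which on the same geometries gives -34.7 kcal/mol.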